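`N#CC[N:7]=[N+:8]=[N-:6].CNC(=O)[CH:5]=[CH2:9]`

Before any barrier is quoted, what actually changes? The reacting atoms are N7, N8 and N6 of the azide and C5 and C9 of the alkene, and at the saddle point these five atoms form a ring, with the amide carbonyl group s-cis to the reacting C9-C5 double bond. The azide is `N#CC[N:7]=[N+:8]=[N-:6]`, with a cyanomethyl group on N7. The alkene is `CNC(=O)[CH:5]=[CH2:9]`, where C5 bears the methylamide carbonyl group and C9 is the methylene end. N7-C9 forms and N6-C5 forms. C9-C5 and N7-N8 each drop to a single bond. The product is `CNC(=O)[C@@H:5]1[N:6]=[N:8][N:7](CC#N)[CH2:9]1`, a five-membered ring as drawn.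

How were the structures obtained? The saddle point and the minima on both sides of it were optimised at B3LYP-D3(BJ)/def2-SVP in the gas phase, and every other level named below is a single point on those structures.

What has to be fixed before an energy means anything? The convention: what follows is electronic energy at B3LYP-D3(BJ)/def2-SVP in the gas phase wherever nothing else is named, with each barrier counted from the separated molecules.

How high is the barrier at the level of the geometries themselves? The calculation finds a barrier in electronic energy above the separated molecules at B3LYP-D3(BJ)/def2-SVP in the gas phase that comes to 8.8 kcal/mol. What do the other levels give for the same quantity? Next stands a barrier in electronic energy above the separated molecules at B3LYP/def2-SVP//B3LYP-D3(BJ)/def2-SVP in the gas phase that comes to 15.6 kcal/mol. With the other basis set comes a barrier in electronic energy above the separated molecules at B3LYP-D3(BJ)/6-31G(d)//B3LYP-D3(BJ)/def2-SVP in the gas phase that comes to 7.7 kcal/mol. The single points continue with a barrier in electronic energy above the separated molecules at M06-2X/6-311+G(d,p)//B3LYP-D3(BJ)/def2-SVP in the gas phase that comes to 13.1 kcal/mol. Then there is a barrier in electronic energy above the separated molecules at M06-2X/def2-TZVP//B3LYP-D3(BJ)/def2-SVP in the gas phase that comes to 16.2 kcal/mol. The list of barriers closes with a barrier in electronic energy above the separated molecules at ωB97X-D/6-311+G(d,p)//B3LYP-D3(BJ)/def2-SVP in the gas phase that comes to 14.1 kcal/mol.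

And what of the two sides of the step? The optimised structures yield a -33.7 kcal/mol reaction energy in electronic energy between the separate, relaxed molecules of the two sides at B3LYP-D3(BJ)/def2-SVP in the gas phase. Beside it stands a -27.5 kcal/mol reaction energy in electronic energy between the separate, relaxed molecules of the two sides at B3LYP/def2-SVP//B3LYP-D3(BJ)/def2-SVP in the gas phase. The next single point has a -35.1 kcal/mol reaction energy in electronic energy between the separate, relaxed molecules of the two sides at B3LYP-D3(BJ)/6-31G(d)//B3LYP-D3(BJ)/def2-SVP in the gas phase. Then comes a -36.2 kcal/mol reaction energy in electronic energy between the separate, relaxed molecules of the two sides at M06-2X/6-311+G(d,p)//B3LYP-D3(BJ)/def2-SVP in the gas phase. After that there is a -32.4 kcal/mol reaction energy in electronic energy between the separate, relaxed molecules of the two sides at M06-2X/def2-TZVP//B3LYP-D3(BJ)/def2-SVP in the gas phase. The remaining value is a -36.3 kcal/mol reaction energy in electronic energy between the separate, relaxed molecules of the two sides at ωB97X-D/6-311+G(d,p)//B3LYP-D3(BJ)/def2-SVP in the gas phase.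

Which way, and by how much, does each level differ in the barrier from the level of the geometries? Taking the levels in the same sequence, set against B3LYP-D3(BJ)/def2-SVP, B3LYP/def2-SVP//B3LYP-D3(BJ)/def2-SVP raises the barrier, counted from the separated molecules, by 6.8 kcal/mol, both in electronic energy in the gas phase. Set against B3LYP-D3(BJ)/def2-SVP, B3LYP-D3(BJ)/6-31G(d)//B3LYP-D3(BJ)/def2-SVP lowers the barrier, counted from the separated molecules, by 1.1 kcal/mol, both in electronic energy in the gas phase. Set against B3LYP-D3(BJ)/def2-SVP, M06-2X/6-311+G(d,p)//B3LYP-D3(BJ)/def2-SVP raises the barrier, counted from the separated molecules, by 4.3 kcal/mol, both in electronic energy in the gas phase. Set against B3LYP-D3(BJ)/def2-SVP, M06-2X/def2-TZVP//B3LYP-D3(BJ)/def2-SVP raises the barrier, counted from the separated molecules, by 7.4 kcal/mol, both in electronic energy in the gas phase. Set against B3LYP-D3(BJ)/def2-SVP, ωB97X-D/6-311+G(d,p)//B3LYP-D3(BJ)/def2-SVP raises the barrier, counted from the separated molecules, by 5.3 kcal/mol, both in electronic energy in the gas phase.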